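`[CH2:1]1[CH2:7][CH2:4][CH:3]([C:2](c2c(cc(-n3c(=O)[nH]c(=O)cn3)cc2Cl)Cl)=C)[CH2:6][CH2:5]1`

The rings come first: a cyclohexane ring and a benzene ring are joined through the alkene carbon C2, which also carries a terminal methylene group, and the benzene ring bears, opposite that link, a triazine ring with carbonyl groups, attached through one of its nitrogen atoms: `[CH2:1]1[CH2:7][CH2:4][CH:3]([C:2](c2c(cc(-n3c(=O)[nH]c(=O)cn3)cc2Cl)Cl)=C)[CH2:6][CH2:5]1`. Chlorine atoms occupy both benzene carbons beside the link to C2. No bond forms or breaks: this is a cyclohexane ring leaving its chair. The moving part is the ring C3-C6-C5-C1-C7-C4, whose atoms C6, C5, C1, C7 and C4 carry hydrogen alone, while C3 holds the hydrogen and the substituent through the bond C3-C2. The benzene ring, its chlorine atoms and the triazine ring all lie beyond C2 and ride along on that bond. The source of both energies and geometries is OrbMol v2, a neural network potential. The drawing leaves several questions open. Where does C2 stand on C3 at the start? What shape does the ring reach at the end of the path? How does its puckering change along the way? What does the motion cost in energy? C2 on C3 is equatorial in the starting chair. From the chair the ring moves to a twist-boat. The ring's puckering amplitude moves from 0.58 Å through 0.59 Å in the transition structure to 0.79 Å. The measure is gas-phase electronic energy, from the starting minimum. Leaving the chair for the transition state takes a barrier of 11.5 kcal/mol. The path was traced from a single initial conformer. The second minimum sits 6.3 kcal/mol above the first. The potential aims to copy ωB97M-V in def2-TZVPD. In the twist-boat, the ring faces a return barrier of 5.2 kcal/mol. Other ways out of this chair, and the other chair, were not computed.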